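Before touching any number, look at what sits where on the drawn molecules. The two dienes are `CO/[CH:1]=[CH:2]/[CH:7]=[CH:4]/C` and `C/[CH:4]=[CH:7]/[CH:2]=[CH:1]/C=O`. Each carries a methyl group on C4, and the one group that varies stands on C1: a methoxy group in one member, a formyl group in the other. Both meet the same aldehyde, `FC[CH:9]=[O:5]`, with a fluoromethyl group on the carbonyl carbon C9. For the methoxy member the reaction as drawn is `CO/[CH:1]=[CH:2]/[CH:7]=[CH:4]/C.FC[CH:9]=[O:5]>>CO[C@H:1]1[CH:2]=[CH:7][C@@H:4](C)[O:5][C@H:9]1CF`. Two bonds form, C1-C9 and C4-O5. The carbonyl bond C9-O5 and the diene bonds C1-C2 and C4-C7 drop to single bonds, and C2-C7 rises to a double bond. The product is a six-membered ring with one oxygen in it. The varied group stands directly on an atom that gains a bond.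

The forecaster reasoned that the aldehyde would want a partner rich in electrons. The oxygen lone pair of the methoxy group should push density into the diene and raise its occupied orbital, and that should shrink the gap to the empty orbital of the carbonyl. The formyl group should drain density from the diene, and the forecaster thought that pairing it with an aldehyde short of electrons would give a mismatch. The forecaster judged that the methoxy diene would have the lower barrier. The forecaster thought that joining the methoxy-bearing C1 to C9 would trim that advantage and still leave a clear gap.

Energies are given in electronic energy at ωB97M-V/def2-TZVP//B3LYP-D3(BJ)/def2-SVP in the gas phase and a barrier is counted from the separated molecules, unless something else is named. The blind forecast that the methoxy member would have the lower barrier does not hold: the barrier in electronic energy above the separated molecules at ωB97M-V/def2-TZVP//B3LYP-D3(BJ)/def2-SVP in the gas phase for the formyl member, 19.9 kcal/mol, is lower than that for the methoxy member, 23.3 kcal/mol. On the size of the gap, the blind forecast of 3.0 kcal/mol for the gap by which the methoxy member would lie below the other, both barriers taken in electronic energy above the separated molecules at ωB97M-V/def2-TZVP//B3LYP-D3(BJ)/def2-SVP in the gas phase, came out 6.4 kcal/mol too large. In the calculation, the barrier in electronic energy above the separated molecules at ωB97M-V/def2-TZVP//B3LYP-D3(BJ)/def2-SVP in the gas phase of the formyl member lies 3.4 kcal/mol below that of the methoxy member. The barrier in electronic energy above the separated molecules at B3LYP-D3(BJ)/def2-SVP in the gas phase for the formyl member, 14.5 kcal/mol, is lower than that for the methoxy member, 17.0 kcal/mol. Each step ends in its six-membered ring product, and the reaction energy in electronic energy between the separate, relaxed molecules of the two sides at ωB97M-V/def2-TZVP//B3LYP-D3(BJ)/def2-SVP in the gas phase for the methoxy member, -25.6 kcal/mol, and that for the formyl member, -25.0 kcal/mol, are about the same.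

Now the transition states. Both are endo, with the reacting atoms in a ring of six atoms. In the formyl member the carbonyl group on C1 is s-trans, its oxygen on the side of its bond to C1 away from the double bond C1-C2. Charges are IAO charges and bond orders are Wiberg bond orders in the IAO basis, at B3LYP-D3(BJ)/def2-SVP. The transition state is central in both members. The varied group sits on C1, and the new bond that starts there is C1-C9. How far have C1-C9 and C4-O5 come in each member? The two members are about the same in the share of its change in bond order that C1-C9 has made, the share of its change in bond order that C4-O5 has made and the charge on O5, all at the transition state.

What differs lies in the charges on the reacting carbons. At C1, the carbon that carries the varied group, the charge on C1 at the transition state of the formyl member, -0.21 e, is more negative than that at the transition state of the methoxy member, 0.06 e. At the methyl end of the diene, the charge on C4 at the transition state of the methoxy member, 0.03 e, is more negative than that at the transition state of the formyl member, 0.06 e. On the aldehyde side, the charge on C9 at the transition state of the formyl member, 0.16 e, is more positive than that at the transition state of the methoxy member, 0.12 e. Does the charge on C9 go along with the barrier here?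

In this pair the lower barrier in electronic energy above the separated molecules at ωB97M-V/def2-TZVP//B3LYP-D3(BJ)/def2-SVP in the gas phase goes with the more positive charge on C9 at the transition state.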